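`CO[C:3](=[CH2:9])[O:7][CH2:6][C:2](c1ccccc1F)=[CH2:8]`

The forecaster reasoned that the methoxy group on C3 would be the key substituent. I put the step down before I go on: `CO[C:3](=[CH2:9])[O:7][CH2:6][C:2](c1ccccc1F)=[CH2:8]>>CO[C:3]([CH2:9][CH2:8][C:2](c1ccccc1F)=[CH2:6])=[O:7]`. I read the left side atom by atom. C3 carries the methoxy group, a double bond to C9 and a single bond to O7. O7 is bonded to C6, and C6 to C2. C2 has a double bond to C8, and the fluorophenyl group sits on C2. I read the right side the same way. C9-C8 forms and O7-C6 breaks. Those are the two bonds that form and break. C3-O7 rises to a double bond, and so does C6-C2. C9-C3 drops to a single bond, and so does C2-C8. C3 ends as the carbonyl carbon of an ester, and C6 ends as a methylene end on C2.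

The step drawn here, read from left to right, is a Claisen-type [3,3]-sigmatropic rearrangement of an allyl vinyl or allyl aryl ether, sulfide or amine.

The reacting atoms are C9, C3, O7, C6, C2 and C8, a ring of six at the transition state. The shape under study is the boat, with those six atoms lying roughly as in the boat form of cyclohexane.

Now I follow the forecast and keep it apart from what I can read off. The forecaster reasoned that the methoxy group would push electron density into the double bond between C3 and C9. It reasoned that C9 would then be a good nucleophilic end. The forecaster argued that the same group would stabilise positive character on C3 as O7-C6 loosened. The forecaster expected a looser transition state than in the parent without that group. The breaking carbon-oxygen bond should be stretched, and the forming carbon-carbon bond should still be long. The methoxy group should also bring the barrier down from that of the parent. The forecaster judged that the fluorophenyl group would stay conjugated with a double bond at both ends of the step. The forecaster thought that a boat would cost energy against a chair. The forecaster concluded with one number for the barrier and one length for each of the two bonds. It expected a central transition state.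

I stop there and go to the calculation. The path runs in one stage. The saddle point carries a single imaginary frequency of 495i cm-1.

I take the new bond and write down its end point: a C9-C8 distance of 1.54 Å at the product end of the path. Back at the saddle point, the optimised structure has a C9-C8 distance of 2.46 Å at the transition state. The forecast of 2.35 Å for C9-C8 is 0.11 Å shorter than the calculated value and counts as a hit.

Now the breaking bond. I begin from an O7-C6 distance of 1.42 Å at the reactant end of the path. At the saddle point the computed geometry has an O7-C6 distance of 1.84 Å at the transition state. On this carbon-oxygen bond, the forecast of 2.05 Å for O7-C6 is 0.21 Å longer than the calculated value.

Lengths are done, so I turn to bond orders. By bond order is meant the Wiberg bond order in the IAO basis, by charge the IAO charge. The saddle point holds a bond order of 0.27 for C9-C8 at the transition state and a bond order of 0.49 for O7-C6. Around the ring I also find a bond order of 1.32 for C3-O7 and a bond order of 1.28 for C6-C2. Beside them stand a bond order of 1.47 for C9-C3 and a bond order of 1.54 for C2-C8.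

How far have the two main bonds come? C9-C8 stands at 28% of its change in bond order, and O7-C6 stands at 47% of its change in bond order. At the transition state, O7-C6 is further along than C9-C8. On average the two forming and breaking bonds stand at 38% of their change in bond order at the transition state. The calculation adds a synchronicity of 0.74 at the transition state. Of the stretching of the two forming and breaking bonds in the imaginary mode, O7-C6 makes up 68%. As for where the saddle point stands along the path, the blind forecast that the transition state would be central does not hold: this is an early transition state.

I want the energy now. The setting, unless another is named: electronic energy, B3LYP-D3(BJ)/def2-SVP, the gas phase, with a barrier measured from the reactant at its lowest located minimum. Across the whole step I find a -35.8 kcal/mol reaction energy at B3LYP-D3(BJ)/def2-SVP in the gas phase, in electronic energy, between the reactant and the product, each at its lowest located minimum. For the climb to the saddle point the computed answer is a 21.2 kcal/mol barrier at B3LYP-D3(BJ)/def2-SVP in the gas phase, in electronic energy, above the reactant at its lowest located minimum. The blind forecast of 27.0 kcal/mol for the barrier in electronic energy above the reactant at its lowest located minimum at B3LYP-D3(BJ)/def2-SVP in the gas phase lies 5.8 kcal/mol over the calculated value.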